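Let us put on the board what the forecaster could see and what it could not. It had the two drawn molecules, the product, the list of bonds that change, and the method to be used. It had no energy, no length, no bond order. To fix the names: partner A is `C[N:1]=[N+:4]=[N-:8]`, which bears N1, N4 and N8, and partner B is `CC(=O)O[C:7]1=[CH:5]CCC1`, which bears C5 and C7.

We read the drawing for ourselves. Partner A is a chain of three nitrogens with a methyl group on N1. Partner B is a carbocycle of five atoms with a double bond between C5 and C7, and C7 bears the acetoxy group while C5 bears a hydrogen. In the product N1-C5 forms and N8-C7 forms, so a new ring of three nitrogens and two carbons is fused onto the carbocycle. C5-C7 drops to a single bond, and N1-N4 drops to a single bond as well.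

Now the forecaster's line of thought. The forecaster reasoned that the oxygen on C7 pushes lone-pair density into the double bond, so that C5 should be the carbon with the greater share of it. It mistook N1 for the end of the nitrogen chain that best takes up density, which in an azide is the terminal nitrogen, N8. The forecaster concluded that the contact between C5 and N1 should carry the reaction, and that N8-C7 would therefore be clearly the longer of the two new bonds at the saddle point. On the barrier, the forecaster argued that the nitrogen chain would have to bend and the alkene carbons would have to pyramidalise. It expected the acetoxy group and the carbocycle to ease the climb somewhat. The forecaster judged that bond formation would be about midway at the top, so it expected a central transition state.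

We turn to the geometry of the saddle point, where the reacting atoms form a ring of five. For the bond at the methyl-bearing nitrogen, the optimised structure has N1-C5 at 2.15 Å at the transition state. On that distance, the forecast of 2.15 Å for N1-C5 was exactly right, which counts as a hit. The other new bond runs from the terminal nitrogen to the carbon that carries the acetoxy group, and here we find N8-C7 at 2.19 Å. The forecast of 2.45 Å for N8-C7 was 0.26 Å too long.

How do the two bonds stand relative to each other in electronic terms? A convention is needed before we go on: charges are IAO charges and bond orders are Wiberg bond orders in the IAO basis, at B3LYP-D3(BJ)/def2-SVP. With that fixed, the bond order of N1-C5 at the transition state, 0.32, and that of N8-C7, 0.31, are about the same. Following the whole path, along the path N1-C5 and N8-C7 change together, and the calculation assigns a synchronicity of 0.98 at the transition state.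

What does it cost each partner to reach this geometry? For the energies we write down once that the level is M06-2X/def2-TZVP//B3LYP-D3(BJ)/def2-SVP in the gas phase and the energies are given in electronic energy with zero-point energy, unless something else is named; a barrier is counted from the complex of the two partners. The split of the electronic energy at the saddle point says that the electronic distortion energy of partner A at B3LYP-D3(BJ)/def2-SVP in the gas phase, 21.3 kcal/mol, is larger than that of partner B, 9.0 kcal/mol. Against these costs stands an electronic interaction energy of -19.1 kcal/mol between the two distorted partners at the transition state at B3LYP-D3(BJ)/def2-SVP in the gas phase. On the orbital side, the gap from the HOMO of partner A to the LUMO of partner B at B3LYP-D3(BJ)/def2-SVP, 6.7 eV, is larger than the gap from the HOMO of partner B to the LUMO of partner A at B3LYP-D3(BJ)/def2-SVP, 5.5 eV.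

Now the height of the climb. Counted from the free molecules, the geometry level itself gives a barrier of 11.3 kcal/mol in electronic energy above the separated molecules at B3LYP-D3(BJ)/def2-SVP in the gas phase. The quantity that was asked for comes out as a barrier of 25.8 kcal/mol in electronic energy with zero-point energy above the complex of the two partners at M06-2X/def2-TZVP//B3LYP-D3(BJ)/def2-SVP in the gas phase. As to this number, the blind forecast of 18.5 kcal/mol for the barrier in electronic energy with zero-point energy above the complex of the two partners at M06-2X/def2-TZVP//B3LYP-D3(BJ)/def2-SVP in the gas phase was 7.3 kcal/mol too low. Beyond the saddle point we have a reaction energy in electronic energy with zero-point energy between the minima at the two ends of the path at M06-2X/def2-TZVP//B3LYP-D3(BJ)/def2-SVP in the gas phase that comes to -25.7 kcal/mol.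

The remaining question is where on the way from reactants to product the saddle point lies. We look at the share of the change in bond order: on average the two forming bonds stand at 33% of their change in bond order at the transition state. Regarding the position, the blind forecast that the transition state would be central does not hold: this is an early transition state.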